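`CC(=O)N[CH2:5][CH2:2][Se@@:4](C)=[O:6]>>CC(=O)N[CH:5]=[CH2:2].C[Se:4][OH:6]`

`CC(=O)N(C)[CH2:5][CH2:2][Se@@:4](C)=[O:6]>>CC(=O)N(C)[CH:5]=[CH2:2].C[Se:4][OH:6]`

The two reactions shown share their class: either one, taken from left to right as drawn, is a selenoxide syn elimination.

The acetyl(methyl)amino member differs from the acetamido member in one place: a methyl group stands on the amide nitrogen where the acetamido member has a hydrogen. The left-hand side of each reaction is one molecule, a selenoxide with a two-carbon chain: C5 bears the amide nitrogen and H5, C2 is bonded to C5 and to Se4, and Se4 bears a methyl group and O6. The right-hand side is two molecules. One is a vinyl amide, with C5 and C2 as its vinyl carbons. The other is a small selenium compound, in which Se4 bears that methyl group and O6, and O6 bears the former H5. The bond changes are the same for both members. H5-O6 forms. H5-C5 breaks, and C2-Se4 breaks. C5-C2 rises to a double bond, and Se4-O6 drops to a single bond. The changed group, acetamido in the one member and acetyl(methyl)amino in the other, stands on C5 on both sides, directly on an atom whose bonds change. Its methyl group, present in the acetyl(methyl)amino member alone, sits on the nitrogen, next to C5, on both sides.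

Which member has the lower, that is the more negative, reaction energy is said only for differences above 1.0 kcal/mol; the level B3LYP-D3(BJ)/def2-SVP and the gas phase are common to the four reaction energies; right-hand side less left-hand side, taken between the separate, relaxed molecules of the two sides: that is either member's reaction energy; the structures of reactants and products were optimised once, at B3LYP-D3(BJ)/def2-SVP, and their harmonic frequencies come from that level too; the conditions behind a free energy are an ideal gas at 1 atm for each molecule, and 298.15 K; where one molecule becomes two, vibration is traded for the free motion of a further molecule, and the entropy so gained puts the reaction energy in free energy below the electronic one. The acetamido member's reaction energy in electronic energy amounts to 0.1 kcal/mol, the acetyl(methyl)amino member's to -5.1 kcal/mol, so that the acetyl(methyl)amino member lies 5.2 kcal/mol lower. Taken in free energy, the reaction energy is -15.9 kcal/mol in the acetamido member's case and -18.7 kcal/mol in the acetyl(methyl)amino member's; the two differ by 2.8 kcal/mol, with the acetyl(methyl)amino member the lower. The acetyl(methyl)amino member's reaction energy less the acetamido member's equals the energy of an exchange on paper, in which the acetyl(methyl)amino member's reaction runs forwards and the acetamido member's backwards. As the kind of energy changes, the acetamido member's reaction energy shifts by -16.0 kcal/mol, the acetyl(methyl)amino member's by -13.6 kcal/mol; the difference reads -5.2 kcal/mol in electronic energy and -2.8 kcal/mol in free energy and so changes by 2.4 kcal/mol. Within the class (67 counted pairs from 71 reactions), a pair's difference changes by a median of 0.7 kcal/mol, against 15.4 kcal/mol for a reaction energy alone, both as sizes; in eight pairs out of ten the change is 1.5 kcal/mol or less; ranking is possible in electronic energy for 49 pairs: in free energy the ranking comes out the same in 42, opposite in 1, too close to call in 6; this pair is one of the pairs counted for the class. In the case of one more pair from this class, carry the difference in electronic energy over unchanged; eight times out of ten the difference in free energy lies within 1.5 kcal/mol of that; in 42 of the 49 ranked pairs the lower member stays the same; one reaction energy alone shifts by 15.4 kcal/mol in the median, at least double the 0.7 kcal/mol of a difference; what is measured is the change of the kind of energy, not the error of the harmonic treatment. Held against that rule, this pair's difference changes by 2.4 kcal/mol, outside the rule's 1.5 kcal/mol; the ranking is the same both times: the acetyl(methyl)amino member lies lower in electronic energy and in free energy.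

How often such an estimate holds was counted on some computed cases of the class; for further cases it may hold less often.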